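Which bonds have to be made and broken in `C/[CH:7]=[CH:3]/[CH2:4][CH2:6]/[CH:5]=[CH:1]/OC(F)(F)F>>C[C@@H:7]([CH:3]=[CH2:4])[C@@H:1](OC(F)(F)F)[CH:5]=[CH2:6]`? C7-C1 forms and C4-C6 breaks. Those are the two links between carbons that appear or disappear when the two sides are read against each other.

Where do these two bonds stand in the reactant? The reactant is an open chain of six carbons, running C7, C3, C4, C6, C5, C1, with a methyl group on C7 and a trifluoromethoxy group on C1. C7 and C1 are the two ends of this chain, and each end is one carbon of a double bond, drawn trans. The bond that breaks is the middle link of the chain, between the two methylene carbons C4 and C6.

What becomes of the double bonds? C7-C3 drops to a single bond, and C5-C1 drops to a single bond. C3-C4 rises to a double bond, and C6-C5 rises to a double bond. The two methylene carbons thus end as the terminal carbons of two vinyl groups.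

What does the product carry at the new bond? C7 holds the methyl group, a hydrogen, the vinyl group made of C3 and C4, and C1. C1 holds the trifluoromethoxy group, a hydrogen, the vinyl group made of C5 and C6, and C7. Each of these two carbons bears four different groups, so the product as drawn has two stereocentres, and the structure specifies both. The product is open-chain as well.

What stays untouched? The methyl group remains on C7 and the trifluoromethoxy group remains on C1, with its oxygen attached throughout. Every bond that changes lies within the chain of six carbons.

What shape do these atoms take on the way across? In the calculation, the reacting atoms at the saddle point form a ring of six atoms, in a chair.

How high is that saddle point?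

Each number in a solvent rests on single points at the gas-phase geometries, in electronic energy at B3LYP-D3(BJ)/def2-SVP, and is set against the gas phase; the barrier is counted from the minimum at the reactant end of the path; up to 0.5 kcal/mol counts as about the same. The calculation gives the step a barrier of 34.1 kcal/mol in the gas phase. Acetonitrile leaves the barrier unchanged to the tenth of a kcal/mol in the conductor-like model and raises it by 0.6 kcal/mol in SMD: the first counts as about the same as in the gas phase. Toluene leaves the barrier unchanged to the tenth of a kcal/mol in the conductor-like model and raises it by 0.7 kcal/mol in SMD: the first counts as about the same as in the gas phase. Acetonitrile and toluene leave the barrier about where the other does, 0.0 kcal/mol apart, both in the conductor-like model.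

The charges are IAO charges. The labelled atoms are the chain carbons C7, C3, C4, C6, C5 and C1 as drawn: at them C7-C1 forms, C4-C6 breaks, C3-C4 rises to a double bond, C6-C5 rises to a double bond, C7-C3 drops to a single bond and C5-C1 drops to a single bond. The labelled atoms bear about as much charge, whatever its sign, at the transition state as at the reactant end of the path. In every 100 steps computed alike whose labelled atoms bear about as much charge, signs aside, at the transition state, acetonitrile in the conductor-like model lowers the barrier in 51, raises it in 16 and leaves it about the same in 33: this step belongs to the 33 with about the same barrier; in SMD acetonitrile raises this step's barrier.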